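Let us put the step on the board: `c1ccnc(n1)-c1cc(ncc1)C(N(c1[c:6]ccc(n1)C)C[CH:5]=[CH2:9])=O>>n1c(C(=O)N2c3[c:6](ccc(n3)C)[CH2:9][CH:5]C2)cc(cc1)-c1ncccn1`. One bond has to be made, C9-C6, and nothing is drawn as breaking. C9-C5 falls to a single bond. The drawing shows a closure of a six-membered ring by an aryl radical on an allyl group.

What sits around the reacting atoms? C6 is a carbon of a pyridine ring and carries the unpaired electron. Its ring neighbour bears the amide nitrogen, and the ring nitrogen lies between that carbon and the carbon bearing a methyl group. The amide nitrogen also carries the allyl group, with C5 as its inner alkene carbon and C9 as its terminal methylene. On the carbonyl side stands a second pyridine ring, which bears a pyrimidine ring. In the product, the unpaired electron is drawn on C5.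

The allyl double bond has a C9-C5 length of 1.32 Å at the path's start. How far apart are the two carbons that must join at the saddle point, and how much has the double bond stretched? The calculation returns C9-C6 of length 2.32 Å in the transition state, beside C9-C5 of length 1.35 Å in the transition state. The closed ring shows C9-C6 measuring 1.50 Å at the product end, beside C9-C5 of length 1.49 Å at the end of the path.

For the energies, the measure is gas-phase free energy (Grimme's treatment of low modes, 1 atm and 298 K), from the reactant-side minimum. The neural network potential OrbMol v2 supplied the structures and energies.

How high is the climb? The ring closure needs a 6.2 kcal/mol barrier. And where does the step finish? We come out with a reaction energy of -39.2 kcal/mol, from the first minimum to the last. The path started from one initial conformer. The potential was fitted to ωB97M-V in def2-TZVPD.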